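On the left of `CNC(=O)[C@H:5]([CH3:4])[N+:1](C)(C)[O-:3]>>CNC(=O)[CH:5]=[CH2:4].C[N:1](C)[OH:3]`, C5 carries a methylamide group and the cationic nitrogen N1, and its neighbour C4 is a methyl carbon, one of whose hydrogens is H4. As drawn, from left to right, this step is a Cope elimination.

The molecule on the left, `CNC(=O)[C@H:5]([CH3:4])[N+:1](C)(C)[O-:3]`, is an amine oxide: N1 bears a formal positive charge and O3, attached to N1, a formal negative charge. C5 is a stereocentre in this molecule, and O3 is joined to N1, whereas H4 stands on C4.

The right side holds two separate molecules. The first, `[CH2:4]=[CH:5]C(=O)NC`, is an acrylamide whose alkene carbons are C4 and C5, with C4 as a terminal methylene. The second, `C[N:1](C)[OH:3]`, is a neutral hydroxylamine in which the former H4 is attached to O3.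

One bond is new on the product side: H4-O3. Two bonds are gone: H4-C4 and C5-N1. C4-C5, single on the left, rises to a double bond on the right. The stereocentre at C5 is gone on the product side, where C5 is an alkene carbon. The formal charges on N1 and O3 are also absent there. C4 and C5 end in the acrylamide, while N1, O3 and H4 end in the hydroxylamine.

Throughout this class one molecule becomes two; a reaction energy here is the product side's energy less the reactant side's, taken between the separate, relaxed molecules of the two sides; the level is B3LYP-D3(BJ)/def2-SVP in the gas phase, for geometries and harmonic frequencies too.

This step's reaction energy is 15.2 kcal/mol in electronic energy and 11.4 kcal/mol with zero-point energy: a correction of -3.8 kcal/mol.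

The correction is a change in zero-point energy, the energy that every vibration keeps even at absolute zero: one molecule ends as two, so some vibrations have turned into free motion, and the product side holds less zero-point energy.

Over 8,144 computed steps of every class in which one molecule becomes two (up to 24 non-hydrogen atoms), the corrections centre on a median of -3.8 kcal/mol, with four in five between -5.0 kcal/mol and -2.4 kcal/mol; without a class to go by, the estimate is the electronic reaction energy less 3.8 kcal/mol, give or take 1.4 kcal/mol.

Narrowed to this class (66 counted steps) the median correction is -4.0 kcal/mol and four in five fall between -4.3 kcal/mol and -3.6 kcal/mol; this step lies inside that range.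

To estimate the reaction energy with zero-point energy of a further step of this class, take 4.0 kcal/mol off its electronic reaction energy and allow 0.4 kcal/mol, that range's farthest reach from its median; such a margin covers the correction alone and says nothing of how accurate either reaction energy is.

For this step the coarser estimate, 11.4 kcal/mol, meets the computed value to the tenth.

By the class's rule the estimate is 15.2 kcal/mol less 4.0 kcal/mol, or 11.2 kcal/mol: a gap of 0.2 kcal/mol to the computed 11.4 kcal/mol, inside that rule's margin of 0.4 kcal/mol; the nearer estimate is the coarser one.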